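The ring in which the bonds change holds six atoms at the transition state of `FC(F)(F)[C:3]([CH:4]=[CH2:7])=[O:8].C1CO[CH:9]=[CH:2]C1>>FC(F)(F)[C:3]1=[CH:4][CH2:7][C@@H:9]2OCCC[C@@H:2]2[O:8]1`: O8, C3, C4 and C7 come from one molecule, C9 and C2 from the other. The step drawn here, read from left to right, is a hetero-Diels-Alder reaction of a heterodiene with an alkene.

The heterodiene is `[CH2:7]=[CH:4][C:3](=[O:8])C(F)(F)F`, an open-chain enone. Its chain of four atoms runs from the carbonyl oxygen O8 through the carbonyl carbon C3 and the vinyl carbon C4 to the methylene end C7. The trifluoromethyl group sits on C3, which bears no hydrogen; C4 bears one hydrogen and C7 bears two. The alkene is `[CH:2]1=[CH:9]OCCC1`, a six-membered cyclic enol ether. Its double bond joins C9 and C2, each of which bears one hydrogen. C9 is bonded to the ring oxygen and C2 to a ring methylene group, and three methylene groups in a row link C2 back to that oxygen. The two ends of the alkene thus differ: one bears oxygen, the other carbon.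

Two bonds form. C7-C9 joins the methylene end of the heterodiene to the oxygen-bearing carbon of the alkene, and O8-C2 joins the carbonyl oxygen to the carbon that bears the ring methylene group. None of the bonds breaks outright; four others change their order. C4-C3 rises to a double bond. C7-C4 drops to a single bond. C3-O8 drops to a single bond. C9-C2 drops to a single bond. The trifluoromethyl group and the three ring methylene groups keep their bonds as drawn. The transition state is endo.

The product is `FC(F)(F)[C:3]1=[CH:4][CH2:7][C@@H:9]2OCCC[C@@H:2]2[O:8]1`. Its double bond lies between C3 and C4, with the trifluoromethyl group on C3 and O8 bonded to the same carbon. C7 has become a ring methylene group between C4 and C9. C9 carries the ring oxygen of the former enol ether as well as C7, and C2 carries O8 as well as the ring methylene group. Each of these two carbons keeps one hydrogen and is drawn as a stereocentre. Two six-membered rings share C9-C2 in the drawn product: one consists of O8, C3, C4, C7, C9 and C2, the other of C9, C2, the three methylene groups and the ring oxygen of the former enol ether.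

Counted from the complex of the two partners, the energies are electronic, at B3LYP-D3(BJ)/def2-SVP in the gas phase; how far a bond has come is measured by the share made of its change in Wiberg bond order from end to end of the path. 22.2 kcal/mol is the barrier, -22.6 kcal/mol the reaction energy. The saddle point in numbers: C7-C9 1.98 Å (bond order 0.50) and O8-C2 2.23 Å (bond order 0.27). There the two forming bonds have come 40% of their way on the mean; in its class, 165 steps computed alike, the median is 35% and eight of ten lie between 28% and 42%: this step lies inside that span. Cut in two at their median reaction energy, -29.0 kcal/mol, these steps part so: the more downhill half has its saddle points at a median of 30%, the other half at 39%: in this class the bonds have come less far at the saddle points of the more downhill steps; this step is of the less downhill half. Beside two other classes computed alike, from the most downhill on, each with its median reaction energy and the median of how far the bonds have come at its saddle points: 1,461 steps of the kind a 1,3-dipolar cycloaddition of a nitrile oxide to an alkene: -34.6 kcal/mol, 26%; this step's own class, 165 steps: -29.0 kcal/mol, 35%; 71 steps of the kind a 1,3-dipolar cycloaddition of nitrous oxide to an alkene: +0.9 kcal/mol, 42%. Of every 100 steps of this step's class 63 have the bond in C7-C9's place further along at the saddle point, 0 the one in O8-C2's place, and in 37 the two are level or no call can be made; in this step C7-C9 is the further along. In this step's class the bonds have come within 7 points of the class's median in eight of ten or more of the steps: so much to allow for on a next step of the class; less far the more downhill that next step is. At the more reliable ωB97M-V/def2-TZVP the median reaction energy for the 1,3-dipolar cycloaddition of a nitrile oxide to an alkene would be about -45 kcal/mol in place of -34.6 kcal/mol. At ωB97M-V/def2-TZVP the median reaction energy for the 1,3-dipolar cycloaddition of nitrous oxide to an alkene would be about -5 kcal/mol in place of +0.9 kcal/mol, so over half of the steps counted for it are downhill, not uphill.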